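`C/[CH:9]=[CH:3]\C.N[O:8][CH:1]=O`

Three bonds have to be made or broken here, C9-C1, C3-O8 and C1-O8; keep them in view as you read the reaction: `C/[CH:9]=[CH:3]\C.N[O:8][CH:1]=O>>C[CH:9]([CH:1]=O)[CH:3](C)[O:8]N`. A carbon-carbon bond forms, a carbon-oxygen bond forms, a carbon-oxygen bond breaks and a carbon-carbon double bond becomes a single bond: this step and the other members of its class, steps that start from two molecules, taken from a public data set and computed anew, share this pattern of bonds. The sorting looks at the changing bonds and at which of them share an atom, at nothing beyond in the molecules; the members hold up to 10 non-hydrogen atoms.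

What are you looking at? On the left stands an alkene, `C/[CH:9]=[CH:3]\C`, with its double bond between C9 and C3. Each of these two carbons carries one methyl group and one hydrogen. The partner, `N[O:8][CH:1]=O`, is an ester of formic acid with the oxygen of hydroxylamine. Its carbon C1 holds one hydrogen and a doubly bonded oxygen, and its third bond runs to O8. What else does O8 carry? An amino group. Now go through the changes. Which partner does each alkene carbon take? C9 takes C1, and C9-C1 forms. C3 takes O8, and C3-O8 forms. What becomes of the link between C1 and O8? C1-O8 breaks. And the double bond of the alkene? C3-C9 drops to a single bond. At the saddle point, C9, C3, O8 and C1 form a ring of four atoms. What is new in the product, `C[CH:9]([CH:1]=O)[CH:3](C)[O:8]N`? C9 now bears a formyl group, and C3 now bears an oxygen carrying the amino group.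

Both barriers are electronic energies in the gas phase, counted from the separated molecules, on geometries from B3LYP-D3(BJ)/def2-SVP. Between B3LYP/def2-SVP and B3LYP-D3(BJ)/def2-SVP this step's barrier moves by -5.9 kcal/mol: from 50.8 kcal/mol to 44.9 kcal/mol. Its class, 179 steps computed alike, has a median of -6.4 kcal/mol for that change, with eight of ten from -8.1 kcal/mol to -5.2 kcal/mol: this step lies inside that span. Take the barrier at B3LYP/def2-SVP of a next step computed alike and add the median of its class; the barrier at B3LYP-D3(BJ)/def2-SVP should lie within 1.7 kcal/mol of that: eight of ten or more of the counted steps lay inside. Left as it stands, this step's 50.8 kcal/mol at B3LYP/def2-SVP lies 5.9 kcal/mol from its barrier at B3LYP-D3(BJ)/def2-SVP; with the median added the sum reads 44.4 kcal/mol and misses by 0.5 kcal/mol: within the allowance. This step belongs to the 179 steps counted.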